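Which bonds have to be made and broken in `Cc1cc(-c2ccc(F)cc2)c[n:8][c:3]1[N:1]=[N+:9]=[N-:5]>>Cc1cc(-c2ccc(F)cc2)c[n:8]2[c:3]1[n:1][n:9][n:5]2`? As drawn, from left to right, this step is an azide-tetrazole ring closure. One bond has to be made, N8-N5, and the drawing breaks none. The reactant is a pyridine with three substituents, and N8 is its ring nitrogen. N8 has just its two ring neighbours and bears no substituent. C3, one of those neighbours, carries the azide through N1. The azide chain runs from N1 through N9 to the terminal nitrogen N5, with a formal plus charge on N9 and a formal minus charge on N5. The ring carbon on the other side of C3 carries a methyl group. Going on round the ring there is a carbon with a hydrogen, then a carbon with a phenyl group that has fluorine at its para position, then a second carbon with a hydrogen, which is joined to N8. In the product N8 has N5 as its third neighbour, and the drawing carries formal charges on neither N9 nor N5. C3-N1, a single bond in the reactant, gains double-bond character. The new ring has five members, N8, C3, N1, N9 and N5, and this tetrazole ring is fused to the six-membered ring along the edge between C3 and N8.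

Geometries from B3LYP-D3(BJ)/def2-SVP; on them electronic energies in the gas phase, barriers from the reactant at its lowest located minimum. This step's barrier is 23.1 kcal/mol at M06-2X/def2-TZVP and 19.6 kcal/mol at ωB97M-V/def2-TZVP: it moves by -3.5 kcal/mol. Among the 430 steps of its class computed alike the median move is -3.4 kcal/mol; between -3.6 kcal/mol and -2.9 kcal/mol lie eight of ten: this step lies inside that span. For a next step of this class computed alike, add the class's median to its barrier at M06-2X/def2-TZVP and allow 0.5 kcal/mol either way for the barrier at ωB97M-V/def2-TZVP: among the steps counted the allowance covered eight of ten or more. With nothing added this step's barriers at M06-2X/def2-TZVP and at ωB97M-V/def2-TZVP lie 3.5 kcal/mol apart; the median puts the sum at 19.7 kcal/mol, a distance of 0.1 kcal/mol: within the allowance. This step is not among the 430 steps counted.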